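Here is today's reaction, so look at it with me: `C/[CH:6]=[CH:7]/[C:5]1(C)C[C:2]1=O>>C[CH:6]1[C:2](=O)C[C:5](C)=[CH:7]1`. The forecaster thought at once of a ring expansion, with a three-membered ketone ring opening out into a five-membered cyclic enone.

Now read the drawing yourself. C2 carries the carbonyl oxygen and sits in the small ring with C5 and a methylene carbon. C5 bears a methyl group and is bonded to the alkene carbon C7. C7 is double-bonded to C6, and C6 bears the other methyl group. What has to change? C2-C5 breaks, C6-C2 forms, C5-C7 rises to a double bond and C6-C7 drops to a single bond. A ring of five atoms closes, made of C2, the methylene carbon, C5, C7 and C6.

How high should the barrier be? The forecaster reasoned that cleaving C2-C5 would pay back a large amount of energy stored in the small ring. It argued that the carbonyl oxygen could accept electron density as that bond opened. It assumed that the methyl group on C5 would stabilize the charge or radical character developing there. The vinyl group should then spread that character toward C6. The forecaster concluded that the barrier should be much lower than for an unactivated vinylcyclopropane.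

And what about the geometry? The forecaster judged that the cleavage of C2-C5 would be the driving part of the motion, so that bond should be substantially stretched at the transition state. It expected the forming C6-C2 to be still rather long there. What would the transition state look like as a whole? The forecaster pictured the bond breaking as well on its way and the bond making as only partly developed. It also expected the alkene to have shifted only partway. The forecaster concluded that the transition state should lie in the central region of the path.

Now you leave the forecast and open the calculation. One convention comes with it: barriers are counted from the minimum at the reactant end of the path; unless something else is named they are given in electronic energy, in the gas phase, at ωB97M-V/def2-TZVP//B3LYP-D3(BJ)/def2-SVP. Between the two ends, the calculation gives a reaction energy of -42.1 kcal/mol in electronic energy between the minima at the two ends of the path at ωB97M-V/def2-TZVP//B3LYP-D3(BJ)/def2-SVP in the gas phase. How high is the climb? In the calculation, keeping the structures of the saddle point and of the minima on both sides as B3LYP-D3(BJ)/def2-SVP gave them, the barrier in electronic energy above the minimum at the reactant end of the path in the gas phase is 43.5 kcal/mol at B3LYP-D3(BJ)/def2-SVP, 50.3 kcal/mol at M06-2X/def2-TZVP and 49.0 kcal/mol at ωB97M-V/def2-TZVP. The blind forecast of 32.0 kcal/mol for the barrier in electronic energy above the minimum at the reactant end of the path at ωB97M-V/def2-TZVP//B3LYP-D3(BJ)/def2-SVP in the gas phase lies 17.0 kcal/mol under the calculated value.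

Bond lengths come next. How far does the breaking bond stretch? The path takes you from C2-C5 measuring 1.47 Å at the reactant end of the path to C2-C5 measuring 2.11 Å at the transition state. The forecast of 2.15 Å for C2-C5 is 0.04 Å longer than the calculated value and counts as a hit. Turn now to the bond that forms. Compare C6-C2 measuring 1.54 Å at the product end of the path with C6-C2 measuring 2.53 Å at the transition state. The forecast of 2.35 Å for C6-C2 is 0.18 Å shorter than the calculated value.

To see how far each bond has come, you need bond orders, and charges are IAO charges and bond orders are Wiberg bond orders in the IAO basis, at B3LYP-D3(BJ)/def2-SVP. The calculation has C2-C5 with a bond order of 0.39 at the transition state and C6-C2 with a bond order of 0.24. The alkene part of the molecule shows C5-C7 with a bond order of 1.37 and C6-C7 with a bond order of 1.55. What does that mean as progress? C2-C5 has covered 59% of the way to its product bond order, and C6-C2 has covered 25% of the way to its product bond order. The two forming and breaking bonds have made 42% of their change in bond order on average. The path has a single stage, with a synchronicity of 0.60 at the transition state. And the look of the transition state as a whole? The blind forecast that the transition state would be central holds: this is a central transition state.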